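Student: One saddle point, several numbers quoted for its barrier: which of them is the barrier?

Tutor: Begin with the groups around the atoms that react, in `C[Si](C)(C)O[C:5]1=[CH:9][O:2][C:4]1(C)C>>C[Si](C)(C)O[C:5](=[C:4](C)C)[CH:9]=[O:2]`. On the left, C4 carries two methyl groups, C5 carries the trimethylsilyloxy group, and C9 carries one hydrogen. O2 stands between C4 and C9 and bears no group of its own. The molecule on the left has a four-membered ring. Reading across the arrow, O2-C4 breaks. C5-C4 rises to a double bond, O2-C9 rises to a double bond, and C9-C5 drops to a single bond. The trimethylsilyloxy group stays on C5, and the two methyl groups stay on C4. As drawn, from left to right, this step is a four-electron ring opening of a 2H-oxete.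

Two things stay open. How high is the climb from the left-hand structure to the saddle point, and what becomes of that number as the kind of energy changes? And where does the step lead in energy?

First the convention: the level is ωB97M-V/def2-TZVP//B3LYP-D3(BJ)/def2-SVP in the gas phase and the energies are given in electronic energy, unless something else is named; a barrier is counted from the reactant at its lowest located minimum. For this saddle point the calculation arrives at a barrier in electronic energy above the reactant at its lowest located minimum at ωB97M-V/def2-TZVP//B3LYP-D3(BJ)/def2-SVP in the gas phase that comes to 30.8 kcal/mol. Each number that comes now belongs to that same saddle point, and each names its own kind of energy.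

Zero-point energy is the vibrational energy a molecule holds in its ground vibrational state, which a bare electronic energy leaves out. Put it in, and the step has a barrier in electronic energy with zero-point energy above the reactant at its lowest located minimum at ωB97M-V/def2-TZVP//B3LYP-D3(BJ)/def2-SVP in the gas phase that comes to 29.0 kcal/mol. Stated as a shift, going from electronic energy to electronic energy with zero-point energy at B3LYP-D3(BJ)/def2-SVP in the gas phase lowers the barrier, counted from the reactant at its lowest located minimum, by 1.8 kcal/mol.

Next in line is enthalpy, with a barrier in enthalpy above the reactant at its lowest located minimum at ωB97M-V/def2-TZVP//B3LYP-D3(BJ)/def2-SVP in the gas phase that comes to 29.0 kcal/mol. Free energy with harmonic vibrations comes after that, and the step has a barrier in free energy (harmonic, 1 atm) above the reactant at its lowest located minimum at ωB97M-V/def2-TZVP//B3LYP-D3(BJ)/def2-SVP in the gas phase that comes to 29.4 kcal/mol. Stated as a shift, going from electronic energy to free energy (harmonic, 1 atm) at B3LYP-D3(BJ)/def2-SVP in the gas phase lowers the barrier, counted from the reactant at its lowest located minimum, by 1.4 kcal/mol.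

Treating the low modes after Grimme gives a barrier in free energy (low modes after Grimme, 1 atm) above the reactant at its lowest located minimum at ωB97M-V/def2-TZVP//B3LYP-D3(BJ)/def2-SVP in the gas phase that comes to 29.2 kcal/mol.

Now the standard state, first with the harmonic treatment: here the step has a barrier in free energy (harmonic, 1 M) above the reactant at its lowest located minimum at ωB97M-V/def2-TZVP//B3LYP-D3(BJ)/def2-SVP in the gas phase that comes to 29.4 kcal/mol. With the low modes after Grimme, this standard state brings a barrier in free energy (low modes after Grimme, 1 M) above the reactant at its lowest located minimum at ωB97M-V/def2-TZVP//B3LYP-D3(BJ)/def2-SVP in the gas phase that comes to 29.2 kcal/mol.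

Now to where the step leads. The calculation finds a -23.2 kcal/mol reaction energy in electronic energy between the minima at the two ends of the path at ωB97M-V/def2-TZVP//B3LYP-D3(BJ)/def2-SVP in the gas phase. The geometry method shows a -28.4 kcal/mol reaction energy in electronic energy between the minima at the two ends of the path at B3LYP-D3(BJ)/def2-SVP in the gas phase.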